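`Clc1cc[nH:3][c:6](=[O:1])n1.[OH2:7]`

Take the left-hand structure and look at what sits on and around the reacting atoms. You have a six-membered ring with two nitrogens and a chlorine on one carbon. C6 carries O1 through a double bond, and its ring neighbour N3 carries the hydrogen H3. The other ring nitrogen beside C6 carries no hydrogen and leads on to the carbon with the chlorine. The partner is one water molecule, with O7 at its centre and H7 among its hydrogens.

Here is the reaction as drawn: `Clc1cc[nH:3][c:6](=[O:1])n1.[OH2:7]>>Clc1cc[n:3][c:6]([OH:1])n1.[OH2:7]`. What changes from left to right? H3-N3 breaks and H3-O7 forms, O7-H7 breaks and O1-H7 forms, and C6-O1 drops to a single bond. The water hands H7 to O1 and takes H3 from N3. As drawn, from left to right, this step is a tautomerisation by a 1,3-proton shift over one relay molecule.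

How high is the saddle point of this step? And when you quote its height, what exactly are you quoting? Every figure you are about to meet belongs to that one saddle point, so ask of each one where it is counted from and how it was obtained.

One convention comes before any number. Unless something else is named, barriers are counted from the separated molecules and given in electronic energy, in a conductor-like polarizable continuum model of water, at ωB97M-V/def2-TZVP//B3LYP-D3(BJ)/ma-def2-SVP (with p functions on hydrogen); the geometries were optimised in that medium too. What do you get on that footing? The calculation arrives at a barrier of 11.3 kcal/mol in electronic energy above the separated molecules at ωB97M-V/def2-TZVP//B3LYP-D3(BJ)/ma-def2-SVP (with p functions on hydrogen) in a conductor-like polarizable continuum model of water.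

Now move the zero. The ring and the water can also sit together as a complex, and that minimum at the reactant end of the path is a starting point of its own. Counted from there, the step costs a barrier of 16.6 kcal/mol in electronic energy above the complex of the two partners at ωB97M-V/def2-TZVP//B3LYP-D3(BJ)/ma-def2-SVP (with p functions on hydrogen) in a conductor-like polarizable continuum model of water.

How far apart do the two zeros lie? Counted from the complex of the two partners the barrier in electronic energy at B3LYP-D3(BJ)/ma-def2-SVP (with p functions on hydrogen) in a conductor-like polarizable continuum model of water is 5.5 kcal/mol higher than counted from the separated molecules. One caution: in a basis of this size each partner borrows the other's basis functions once the two are close, which lowers the complex and the transition state by a few kcal/mol against the separated molecules (basis-set superposition).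

Next, keep the structures exactly as they are and change only the level used for the energy. What does each one give you? The barrier in electronic energy above the separated molecules in a conductor-like polarizable continuum model of water, always with the saddle point and the minima on both sides as optimised at B3LYP-D3(BJ)/ma-def2-SVP (with p functions on hydrogen), comes to 10.0 kcal/mol at B3LYP-D3(BJ)/ma-def2-SVP (with p functions on hydrogen), 9.8 kcal/mol at M06-2X/def2-TZVP, 8.6 kcal/mol at PBE0-D3(BJ)/def2-TZVP, 13.3 kcal/mol at ωB97X-D/def2-TZVP and 11.3 kcal/mol at ωB97M-V/def2-TZVP.

Then comes the surrounding medium. How much does switching on the continuum shift the barrier, and what happens when you change the continuum? Going from the gas phase to a conductor-like polarizable continuum model of dichloromethane at B3LYP-D3(BJ)/ma-def2-SVP (with p functions on hydrogen), both on the geometries optimised in a conductor-like polarizable continuum model of water, in electronic energy, raises the barrier, counted from the separated molecules, by 8.0 kcal/mol. Next, going from the gas phase to a conductor-like polarizable continuum model of acetonitrile at B3LYP-D3(BJ)/ma-def2-SVP (with p functions on hydrogen), both on the geometries optimised in a conductor-like polarizable continuum model of water, in electronic energy, raises the barrier, counted from the separated molecules, by 9.0 kcal/mol. Finally, going from the gas phase to a conductor-like polarizable continuum model of water at B3LYP-D3(BJ)/ma-def2-SVP (with p functions on hydrogen), both on the geometries optimised in a conductor-like polarizable continuum model of water, in electronic energy, raises the barrier, counted from the separated molecules, by 9.1 kcal/mol.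

Where does the step lead, then? You have two figures for that, both taken between the same two minima. The calculation yields a 5.5 kcal/mol reaction energy in electronic energy between the minima at the two ends of the path at B3LYP-D3(BJ)/ma-def2-SVP (with p functions on hydrogen) in a conductor-like polarizable continuum model of water. The step also has a 3.8 kcal/mol reaction energy in electronic energy between the minima at the two ends of the path at ωB97M-V/def2-TZVP//B3LYP-D3(BJ)/ma-def2-SVP (with p functions on hydrogen) in a conductor-like polarizable continuum model of water.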